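We start at the reactant end of the path and write the whole step on the board: `C[Se@:6]([CH2:8][C:1](c1ccoc1)=[CH2:2])=[O:9]>>C[Se:6][O:9][CH2:2][C:1](c1ccoc1)=[CH2:8]`. On the left, Se6 carries a methyl group, O9 and the methylene carbon C8. C8 is joined to C1, C1 bears a furan ring, and C1 is double-bonded to the terminal carbon C2. On the right, O9 is bonded to both Se6 and C2, and the double bond stands between C1 and C8. As drawn, from left to right, this step is a [2,3]-sigmatropic rearrangement of an allylic sulfoxide or selenoxide (the Mislow-Evans type).

Let us read off what the two drawings ask for. The new bond C2-O9 forms, and C8-Se6 breaks. C2-C1 drops to a single bond, C1-C8 rises to a double bond, and Se6-O9 drops to a single bond. The furan ring is drawn alike on both sides, and so is the methyl group on Se6. We note how the three-carbon unit is attached: through C8 to selenium on the left, through C2 to oxygen on the right. Going round the reacting atoms we count Se6, C8, C1, C2, O9 and return to Se6, and at the transition state these form a ring of five atoms.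

Two conventions for our walk along the path. Unless something else is named, an energy here is an electronic energy at B3LYP-D3(BJ)/def2-SVP in the gas phase, and a barrier is counted from the minimum at the reactant end of the path. The bond orders are of Wiberg's kind, in the IAO basis and the charges are IAO charges.

We look at the pair C2 and O9, and at the bond C8-Se6. At 2% of the stretch of the path in which the bonds change the electronic energy at B3LYP-D3(BJ)/def2-SVP in the gas phase is 3.1 kcal/mol above the minimum at the reactant end of the path, with C2-O9 at 2.67 Å (bond order 0.07), C8-Se6 at 2.11 Å (0.73).

Where does the transition state lie on this stretch? The transition state comes at 45% of the stretch of the path in which the bonds change. How high does it stand? The calculation gives a barrier in electronic energy above the minimum at the reactant end of the path at B3LYP-D3(BJ)/def2-SVP in the gas phase that comes to 9.3 kcal/mol, and beside it stands a barrier in electronic energy above the minimum at the reactant end of the path at ωB97M-V/def2-TZVP//B3LYP-D3(BJ)/def2-SVP in the gas phase that comes to 17.1 kcal/mol. How far have the bond changes come at that point? Judged by how far the bond changes have come at the transition state, 39% on average (under 40% early, over 60% late), the transition state is early; the per cent of the stretch says where it lies on the way, which is another measure. The path has a single stage.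

Back to C2-O9 and C8-Se6. At 50% of the stretch of the path in which the bonds change the electronic energy at B3LYP-D3(BJ)/def2-SVP in the gas phase is 9.1 kcal/mol above the minimum at the reactant end of the path, with C2-O9 at 2.03 Å (bond order 0.40), C8-Se6 at 2.52 Å (0.39). At 50% of that stretch the path is not yet at its end: the energy there lies 28.0 kcal/mol above the minimum at the product end of the path. For the step as drawn we have a -18.9 kcal/mol reaction energy in electronic energy between the minima at the two ends of the path at B3LYP-D3(BJ)/def2-SVP in the gas phase.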